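I start from the drawing: `[H]/N=[C:1](\C)[N:5](N)/[C:6](C)=[N:2]/C>>[H]/N=[C:1](\C)[N:2](C)/[C:6](C)=[N:5]/N`.

The forecaster thought of a shift of C1 from one end of the chain N5, C6, N2 to the other. I check that against the atoms. C1 carries a methyl group and an imino nitrogen. N5 carries an amino group. N2 carries a methyl group. C6 carries its own methyl group and stays bonded to both N5 and N2. That settles the bookkeeping. C1-N2 forms and N5-C1 breaks. C6-N2 drops to a single bond, and N5-C6 rises to a double bond. I commit to that reading of the drawing.

Now the expectations. The forecaster inferred one four-centred transition state with C1 partly bonded to both nitrogens. Neither substituent should do anything dramatic. The forecaster reasoned that the barrier would come from the four-membered array and from partial loss of conjugation at C6 with C1 bridging. The forecaster judged the step close to thermoneutral. It reasoned that the two sides differ only in which nitrogen carries the amino group and which the methyl. A symmetric-looking shift of that kind should have a symmetric transition state. The forecaster expected C1-N2 and N5-C1 to be nearly equal in length. Each should be stretched beyond a normal single bond and stop short of rupture. The forecaster concluded that the transition state would be central.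

I keep those expectations fixed and open the calculation. How high is the climb? I need the convention for that: barriers are counted from the minimum at the reactant end of the path; unless something else is named they are given in electronic energy, in the gas phase, at B3LYP-D3(BJ)/def2-SVP. The calculation gives a barrier of 42.7 kcal/mol in electronic energy above the minimum at the reactant end of the path at B3LYP-D3(BJ)/def2-SVP in the gas phase. The blind forecast of 34.0 kcal/mol for the barrier in electronic energy above the minimum at the reactant end of the path at B3LYP-D3(BJ)/def2-SVP in the gas phase came out 8.7 kcal/mol too low.

Next I take the bond that forms. The optimised path has C1-N2 at 1.39 Å at the product end of the path, and C1-N2 at 1.61 Å at the transition state. The forecast of 1.95 Å for C1-N2 came out 0.34 Å too long.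

And the bond that breaks? Here the path has N5-C1 at 1.40 Å at the reactant end of the path, and N5-C1 at 1.73 Å at the transition state. The forecast of 1.95 Å for N5-C1 came out 0.22 Å too long.

Are the two lengths alike? C1-N2 at the transition state, 1.61 Å, is shorter than N5-C1, 1.73 Å.

I turn from lengths to electrons, and I need one definition: by bond order is meant the Wiberg bond order in the IAO basis, by charge the IAO charge. Which way does charge move? The migrating carbon goes from a charge of 0.25 e on C1 at the reactant end of the path to a charge of 0.30 e on C1 at the transition state. The leaving nitrogen goes from a charge of -0.08 e on N5 at the reactant end of the path to a charge of -0.21 e on N5 at the transition state. The incoming nitrogen goes from a charge of -0.34 e on N2 at the reactant end of the path to a charge of -0.14 e on N2 at the transition state.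

Now the bonds one by one. The pair that forms and breaks shows C1-N2 with a bond order of 0.71 and N5-C1 with a bond order of 0.58. What about the backbone? There I find N5-C6 with a bond order of 1.31 and C6-N2 with a bond order of 1.49.

My last question is the look of the saddle point. C1-N2 has covered 63% of the way to its product bond order, and N5-C1 has covered 48% of the way to its product bond order. C1-N2 is further along than N5-C1 at the transition state. The two forming and breaking bonds have made 56% of their change in bond order on average at the transition state. The blind forecast that the transition state would be central holds: this is a central transition state.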